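The one bond that has to break in `C[C:6]1=[C:5](C)[C@@H:9](Cc2ccccc2)[C:4]1=O>>C[C:6](/[C:5](C)=[CH:9]/Cc1ccccc1)=[C:4]=O` is C4-C9, and no bond has to be made between atoms that were unbonded. The other three bonds that change all lie among C4, C6, C5 and C9.

As drawn, from left to right, this step is an electrocyclic ring opening of a cyclobutenone to a vinylketene.

The starting material has a four-membered ring of four carbons. C4 is the carbonyl carbon, bonded to C6 and to C9. C6 and C5 share the ring double bond, and C5 is also bonded to C9. Each of the two alkene carbons, C5 and C6, carries a methyl group. C9 is the one saturated ring carbon: it carries a hydrogen and a benzyl group, and it is the stereocentre of the molecule, drawn with a defined configuration. The oxygen stays on C4 throughout, and the benzyl group stays on C9. Neither the methyl groups nor the phenyl ring take part in any bond change.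

C4-C9 breaks, and the ring opens to a chain. C5-C9 rises to a double bond. C6-C5 drops to a single bond. C4-C6 rises to a double bond.

New in the product is a ketene unit at one end of the chain: C4 now bears the oxygen and C6 and nothing else, with a double bond to each. Also new is the alkene between C5 and C9, and C9 is no longer a stereocentre. As drawn, C6 and the benzyl group stand on opposite sides of that double bond.

Counted from the reactant at its lowest located minimum: electronic energies, gas phase, geometries from B3LYP-D3(BJ)/def2-SVP throughout.

29.8 kcal/mol at M06-2X/def2-TZVP, 30.9 kcal/mol at ωB97M-V/def2-TZVP: this step's barrier moves by +1.1 kcal/mol between the two.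

The 578 steps of its class computed alike show +0.8 kcal/mol in the median for that change, eight of ten between +0.4 kcal/mol and +1.2 kcal/mol: this step lies inside that span.

A next step of this class computed alike: its barrier at M06-2X/def2-TZVP plus the class's median, give or take 0.4 kcal/mol, is what to expect at ωB97M-V/def2-TZVP: it held in eight of ten or more of these steps.

For this step too the sum came within the allowance: 30.6 kcal/mol, 0.3 kcal/mol from its barrier at ωB97M-V/def2-TZVP.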